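The forecaster thought of a five-membered ring at first sight of `C[CH:8]=[N+:9]=[N-:3].CO/[CH:5]=[CH:7]/C>>CO[C@@H:5]1[N:3]=[N:9][C@H:8](C)[C@H:7]1C`. The step drawn here, read from left to right, is a 1,3-dipolar cycloaddition of a diazo compound to an alkene. Partner A is `C[CH:8]=[N+:9]=[N-:3]`, which bears N3, C8 and N9, and partner B is `C/[CH:7]=[CH:5]/OC`, which bears C5 and C7. In partner A, C8 carries a methyl group and a hydrogen, N9 stands in the middle of the chain with a formal positive charge, and N3 is the terminal atom with a formal negative charge. In partner B, C5 carries the methoxy group, C7 carries a methyl group, and a double bond joins the two. Two bonds form, C8-C7 and N3-C5, and the new ring runs through C5, N3, N9, C8 and C7. In the drawn product, C8-N9 drops to a single bond and C7-C5 drops to a single bond.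

The forecaster pictured the two ends of partner A adding across the double bond of partner B. It reasoned that the methoxy group on C5 would push electron density onto C7. The forecaster inferred that C7 would then be the nucleophilic end of the alkene. It reasoned that C5 would be the end able to stabilize positive charge. The forecaster expected C8 to carry the larger frontier-orbital coefficient on the accepting side of the dipole. It concluded that the contact between C8 and C7 would be the more advanced one at the transition state. The contact between N3 and C5 was expected to trail it and to be the longer of the two.

For the height of the barrier, the forecaster judged both partners to be electron-rich. It thought that the pairing would be electronically mismatched. An electron-poor alkene was expected to give a narrower frontier-orbital gap. The mismatch and the methyl groups on C8 and C7 should push the barrier above that of the simplest parent reaction. The forecaster argued that the step would release a good deal of energy in turning two pi bonds into two sigma bonds. It concluded that the transition state would be early, with both forming bonds still long.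

Now to the calculation, and to the motion at the top of the path. The path runs in one stage. The transition state on this path has a single imaginary frequency of 484i cm-1. C8-C7 makes up 68% of the stretching of the two forming bonds in the imaginary mode, and N3-C5 makes up 32% of the stretching of the two forming bonds in the imaginary mode.

The carbon-carbon contact comes up for inspection next. The optimised structure has C8-C7 measuring 2.20 Å at the transition state. The forecast of 2.20 Å for C8-C7 was exactly right, which counts as a hit. The path ends with C8-C7 measuring 1.54 Å at the product end of the path. For the nitrogen-carbon contact, the same structure shows N3-C5 measuring 2.39 Å at the transition state. The forecast of 2.50 Å for N3-C5 was 0.11 Å too long, which counts as a hit. Ring closure leaves N3-C5 measuring 1.50 Å at the product end of the path.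

Lengths give way to electron counts. The charges are IAO charges and the bond orders are of Wiberg's kind, in the IAO basis, at B3LYP-D3(BJ)/def2-SVP. The forming bonds stand at a bond order of 0.35 for C8-C7 at the transition state and a bond order of 0.26 for N3-C5. The other bonds of the reacting atoms show a bond order of 1.28 for C8-N9, a bond order of 1.52 for C7-C5 and a bond order of 2.23 for N9-N3. C8-C7 has made 36% of its change in bond order, and N3-C5 has made 28% of its change in bond order. The two forming bonds have made 32% of their change in bond order on average. The calculation assigns a synchronicity of 0.87 at the transition state. On the position of the transition state along the path, the blind forecast that the transition state would be early holds: this is an early transition state.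

Energies remain. Here the level is ωB97M-V/def2-TZVP//B3LYP-D3(BJ)/def2-SVP in the gas phase, energies are told in electronic energy and a barrier is measured from the separated molecules, save where something else is named. Across the whole step the calculation gives a reaction energy of -41.0 kcal/mol at ωB97M-V/def2-TZVP//B3LYP-D3(BJ)/def2-SVP in the gas phase, in electronic energy, between the separate, relaxed molecules of the two sides. The cost of reaching the transition state comes apart into distortion and interaction: the 19.8 kcal/mol of electronic energy to distort partner A, the 9.9 kcal/mol of electronic energy to distort partner B and the electronic interaction energy of -15.3 kcal/mol between them add up to the barrier of 14.4 kcal/mol in electronic energy above the separated molecules at B3LYP-D3(BJ)/def2-SVP in the gas phase. The climb itself comes out as a barrier of 18.1 kcal/mol at ωB97M-V/def2-TZVP//B3LYP-D3(BJ)/def2-SVP in the gas phase, in electronic energy, above the separated molecules. The blind forecast of 19.0 kcal/mol for the barrier in electronic energy above the separated molecules at ωB97M-V/def2-TZVP//B3LYP-D3(BJ)/def2-SVP in the gas phase was 0.9 kcal/mol too high, which counts as a hit.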